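Which bonds change between which atoms in the step drawn here, and what barrier does the calculation give for it? The groups on and next to the reacting atoms can be read off the labelled reaction `CCOC(=O)[C:8]1([S@@:4](C)=[O:1])CC[CH2:6]1>>CCOC(=O)[C:8]1=[CH:6]CC1.C[S:4][OH:1]`. As drawn, from left to right, this step is a sulfoxide syn elimination. The reactant is a cyclobutane, with four carbons in its ring. C8 is one of them and carries two groups outside the ring: an ethyl ester group, bonded through its carbonyl carbon, and a sulfinyl group, bonded through S4. S4 bears a methyl group and O1, drawn with a double bond to O1. C6 is a ring neighbour of C8 and bears two hydrogens, one of them H6. H6 passes from C6 to O1: H6-C6 breaks and H6-O1 forms. C8-S4 breaks, and C6-C8 rises to a double bond. One product is a cyclobutene with the ethyl ester group on C8 and one hydrogen on C6. The other is a small molecule in which S4 stands between its methyl group and O1, drawn with single bonds, and the former H6 sits on O1. Every structure stays as optimised in the gas phase; a solvent model changes the energy alone; every barrier here is an electronic energy at B3LYP-D3(BJ)/def2-SVP; a barrier is counted from the reactant at its lowest located minimum. This step's barrier is 26.5 kcal/mol in a conductor-like polarizable continuum model of acetonitrile and 25.9 kcal/mol in the SMD (solvation model based on density) continuum model of acetonitrile: the change of model shifts the barrier by -0.6 kcal/mol. Taking the 117 counted steps of the class together, the same change of model shifts the barrier by -0.7 kcal/mol in the median, and by -1.0 kcal/mol to -0.4 kcal/mol in eight of ten; this step does not belong to those counted and lies within that span. With a further step of the class in view, take 0.7 kcal/mol off the value in the conductor-like model of acetonitrile, and the result estimates that step's barrier in the SMD model of acetonitrile, plus or minus 0.3 kcal/mol (so far does the span reach from its median); the margin speaks of the shift alone and leaves open whether either model is right. This step's barrier by the rule is 26.5 kcal/mol less 0.7 kcal/mol, which is 25.8 kcal/mol; the calculation in the SMD model of acetonitrile gives 25.9 kcal/mol; the gap, 0.1 kcal/mol, lies inside the margin; the barrier in the conductor-like model of acetonitrile, left as it is, lies 0.6 kcal/mol from the value computed in the SMD model of acetonitrile. On the same geometries the more reliable ωB97M-V/def2-TZVP puts this step's gas-phase barrier 14.0 kcal/mol higher than B3LYP-D3(BJ)/def2-SVP does.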